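Start with the step as drawn: `COc1cccc([C:3]#[N+:8][CH-:1][C:2](C2CC2)=[O:7])c1>>COc1cccc(-[c:3]2[n:8][cH:1][c:2](C3CC3)[o:7]2)c1`. C3 carries the aryl ring with its methoxy group and is tied to N8 by a triple bond. N8 bears the positive formal charge, and C1, with its one hydrogen, bears the negative one. C2 carries the cyclopropyl ring and the carbonyl oxygen O7. As drawn, from left to right, this step is a ring closure of a C-acyl nitrile ylide to an oxazole. The oxazole in the product is a five-membered ring. C3-O7 is the new bond that closes it. C2-O7 drops to a single bond and C1-C2 gains double-bond character. C3-N8, drawn triple on the left, ends up as a ring bond.

That leaves plain questions for anyone planning around this molecule. How close has O7 come to C3 at the saddle point? How far has each of these bonds moved by then? Does charge shift on the two closing atoms? How high is the climb, and where does the step end?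

The optimised saddle point has C3-O7 measuring 2.48 Å at the transition state, set against C3-O7 measuring 1.37 Å at the product end of the path. The bond orders are of Wiberg's kind, in the IAO basis and the charges are IAO charges, at B3LYP-D3(BJ)/def2-SVP. C3-O7 stands at 10% of its change in bond order at the transition state, with a C3-O7 bond order of 0.17. The other three bonds stand at a C2-O7 bond order of 1.57, a C1-C2 bond order of 1.23 and a C3-N8 bond order of 2.21. The transition state is early.

For the closing carbon, the path runs from a charge of 0.18 e on C3 at the reactant end of the path to a charge of 0.22 e on C3 at the transition state. For the oxygen, it runs from a charge of -0.53 e on O7 at the reactant end of the path to a charge of -0.52 e on O7 at the transition state.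

Now the energy of the ring closure. Here the level is ωB97M-V/def2-TZVP//B3LYP-D3(BJ)/def2-SVP in the gas phase, energies are told in free energy (low modes after Grimme, 1 atm) and a barrier is measured from the minimum at the reactant end of the path, save where something else is named. The climb comes out as a 1.6 kcal/mol barrier at ωB97M-V/def2-TZVP//B3LYP-D3(BJ)/def2-SVP in the gas phase, in free energy (low modes after Grimme, 1 atm), above the minimum at the reactant end of the path. The step ends with a -41.9 kcal/mol reaction energy at ωB97M-V/def2-TZVP//B3LYP-D3(BJ)/def2-SVP in the gas phase, in free energy (low modes after Grimme, 1 atm), between the minima at the two ends of the path.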